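Groups at the reacting atoms first, in `CC[C:9]1=[CH:5][CH2:8][CH:6]=[C:4](C)[CH2:7]1>>CC[c:9]1[cH:5][cH:8][cH:6][c:4](C)[cH:7]1.[H][H]`: C7 is a ring methylene flanked by C9, which carries the ethyl group, and C4, which carries the methyl group, while C8, the other ring methylene, sits between C5 and C6, each with a single hydrogen. As drawn, from left to right, this step is a loss of dihydrogen from a cyclohexa-1,4-diene to an arene. Left side: one molecule, a six-membered ring with double bonds C9-C5 and C4-C6, and with C7 and C8 opposite each other across it. Right side: two molecules, the arene bearing the ethyl and methyl groups, and dihydrogen. New bond: H8-H7 forms, joining one hydrogen from each methylene. Gone: C8-H8 and C7-H7 both break, leaving C7 and C8 one hydrogen apiece. In the ring, C8-C5, C8-C6, C9-C7 and C7-C4, drawn single on the left, gain double-bond character, and C9-C5 and C4-C6 give up their drawn double bonds. All energies are electronic energies in the gas phase; by reaction energy is meant the difference between the separate, relaxed molecules of the two sides; one set of geometries, optimised at B3LYP-D3(BJ)/def2-SVP, serves both levels. From B3LYP-D3(BJ)/def2-SVP to B3LYP-D3(BJ)/def2-TZVP this step's reaction energy goes from 0.1 kcal/mol to -1.9 kcal/mol; the shift is -2.0 kcal/mol; the two levels give the reaction energy opposite signs. Over 117 counted steps of this class, shifts run from -2.1 kcal/mol to -1.6 kcal/mol in eight cases of ten, with a median of -1.9 kcal/mol; among those counted, this step lies inside that span. With a further step of this class in hand, the estimate of the reaction energy at B3LYP-D3(BJ)/def2-TZVP is the value at B3LYP-D3(BJ)/def2-SVP less 1.9 kcal/mol, with a margin of 0.3 kcal/mol (how far that span reaches from its median); the margin is on the shift between the two levels alone, not on how accurate either level is. On this step: 0.1 kcal/mol less 1.9 kcal/mol gives -1.8 kcal/mol; the value computed at B3LYP-D3(BJ)/def2-TZVP is -1.9 kcal/mol; the difference, 0.1 kcal/mol, is inside the margin. This step's reaction energy is better taken from ωB97M-V/def2-TZVP, which on the same geometries gives +2.8 kcal/mol. In electronic energy the step is therefore uphill, not downhill.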